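Start with what you can see on the drawing, `Cl[C:8]1=[CH:7]C[CH:6]=[CH:2]1.C/[N:4]=[CH:5]/c1cccc(Cl)c1>>C[N:4]1[C@H:7]2C[C@H:6]([CH:2]=[C:8]2Cl)[C@@H:5]1c1cccc(Cl)c1`: which groups sit on or next to the reacting atoms? C8 carries the chlorine, with C7 on one side of it and C2 on the other. C7 and C6 are both joined to the ring methylene. In the other molecule, N4 carries a methyl group and C5 carries the meta-chlorophenyl ring.

What must change? C6-C5 forms and C7-N4 forms. C5-N4 drops to a single bond, C8-C7 drops to a single bond and C6-C2 drops to a single bond, while C2-C8 rises to a double bond. The transition state is endo, and its reacting atoms form a ring of six.

The step drawn here, read from left to right, is a hetero-Diels-Alder reaction of a diene with a heterodienophile.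

What might you forecast from the structures alone? The forecaster reasoned that the neutral imine was a sluggish partner. It thought that nothing on the imine withdrew electrons strongly. The chlorine on C8 should disturb the diene only modestly. The forecaster expected a barrier above that of an activated case. It expected a clear fall in energy from trading two pi bonds for two new single bonds. It also expected less of a fall than in an all-carbon case, since the carbon-nitrogen double bond given up would be relatively strong.

Before any number, a convention: unless something else is named, barriers are counted from the separated molecules and given in electronic energy, in the gas phase, at ωB97M-V/def2-TZVP//B3LYP-D3(BJ)/def2-SVP. How high is the climb? The calculation gives a 25.6 kcal/mol barrier at ωB97M-V/def2-TZVP//B3LYP-D3(BJ)/def2-SVP in the gas phase, in electronic energy, above the separated molecules. The blind forecast of 27.0 kcal/mol for the barrier in electronic energy above the separated molecules at ωB97M-V/def2-TZVP//B3LYP-D3(BJ)/def2-SVP in the gas phase proved 1.4 kcal/mol too high, which counts as a hit.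

Now walk through the kinds of energy. The first stop is a 27.3 kcal/mol barrier at ωB97M-V/def2-TZVP//B3LYP-D3(BJ)/def2-SVP in the gas phase, in electronic energy with zero-point energy, above the separated molecules. Then comes a 26.7 kcal/mol barrier at ωB97M-V/def2-TZVP//B3LYP-D3(BJ)/def2-SVP in the gas phase, in enthalpy, above the separated molecules. The step to free energy brings a 41.1 kcal/mol barrier at ωB97M-V/def2-TZVP//B3LYP-D3(BJ)/def2-SVP in the gas phase, in free energy (harmonic, 1 atm), above the separated molecules. Treating the low modes differently gives a 42.0 kcal/mol barrier at ωB97M-V/def2-TZVP//B3LYP-D3(BJ)/def2-SVP in the gas phase, in free energy (low modes after Grimme, 1 atm), above the separated molecules.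

What about the standard state? The molar standard state fixes the concentration of each dissolved species in place of the pressure of a gas. The harmonic treatment then gives a 39.2 kcal/mol barrier at ωB97M-V/def2-TZVP//B3LYP-D3(BJ)/def2-SVP in the gas phase, in free energy (harmonic, 1 M), above the separated molecules. The treatment of the low modes gives a 40.1 kcal/mol barrier at ωB97M-V/def2-TZVP//B3LYP-D3(BJ)/def2-SVP in the gas phase, in free energy (low modes after Grimme, 1 M), above the separated molecules.

Where do you start counting? Move the start and you get a 31.1 kcal/mol barrier at ωB97M-V/def2-TZVP//B3LYP-D3(BJ)/def2-SVP in the gas phase, in electronic energy, above the complex of the two partners. The same zero gives a 35.9 kcal/mol barrier at ωB97M-V/def2-TZVP//B3LYP-D3(BJ)/def2-SVP in the gas phase, in free energy (harmonic, 1 atm), above the complex of the two partners. At the geometry stage, counted from the complex of the two partners the barrier in electronic energy at B3LYP-D3(BJ)/def2-SVP in the gas phase is 7.7 kcal/mol higher than counted from the separated molecules. One caution: in a basis of this size each partner borrows the other's basis functions once the two are close, which lowers the complex and the transition state by a few kcal/mol against the separated molecules (basis-set superposition).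

Where does the step lead? The path ends with a -10.5 kcal/mol reaction energy at ωB97M-V/def2-TZVP//B3LYP-D3(BJ)/def2-SVP in the gas phase, in electronic energy, between the minima at the two ends of the path. The same two minima also show a -6.3 kcal/mol reaction energy at B3LYP-D3(BJ)/def2-SVP in the gas phase, in electronic energy, between the minima at the two ends of the path. The step also has a -16.0 kcal/mol reaction energy at ωB97M-V/def2-TZVP//B3LYP-D3(BJ)/def2-SVP in the gas phase, in electronic energy, between the separate, relaxed molecules of the two sides. The blind forecast of -17.0 kcal/mol for the reaction energy in electronic energy between the separate, relaxed molecules of the two sides at ωB97M-V/def2-TZVP//B3LYP-D3(BJ)/def2-SVP in the gas phase proved 1.0 kcal/mol too low, which counts as a hit.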